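`CC(=O)Oc1ccc([C:3]#[N+:4][S-:1])cc1.Cl[C:6]#[CH:5]`

I start with the groups on the reacting atoms. C3 carries a benzene ring, and an ester group sits para to it on that ring. N4 stands between C3 and S1, with a formal plus charge on N4 and a formal minus charge on S1. On the other molecule, C6 carries chlorine and C5 carries hydrogen. C5 and C6 share a triple bond. Here is the step as drawn: `CC(=O)Oc1ccc([C:3]#[N+:4][S-:1])cc1.Cl[C:6]#[CH:5]>>CC(=O)Oc1ccc(-[c:3]2[n:4][s:1][c:6](Cl)[cH:5]2)cc1`.

The step drawn here, read from left to right, is a 1,3-dipolar cycloaddition of a nitrile sulfide to an alkyne.

I read two new bonds off the drawing. C3-C5 forms. S1-C6 forms. The product has a five-membered ring, and chlorine stays on C6.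

What should the energy do? The forecaster judged the dipole to be reactive and high in energy. The forecaster thought that chlorine would make the alkyne a somewhat better acceptor than a bare alkyne. The forecaster inferred that the climb should be that of a reactive dipole meeting a mildly activated alkyne. The forecaster argued that a dipole with separated charges would be consumed, and that an aromatic ring would be created. It concluded that the step should be exothermic.

Now I want the height of the climb. Barriers are counted from the separated molecules; unless something else is named they are given in electronic energy, in the gas phase, at ωB97M-V/def2-TZVP//B3LYP-D3(BJ)/def2-SVP. The calculation arrives at a barrier in electronic energy above the separated molecules at ωB97M-V/def2-TZVP//B3LYP-D3(BJ)/def2-SVP in the gas phase that comes to 12.3 kcal/mol. The blind forecast of 16.0 kcal/mol for the barrier in electronic energy above the separated molecules at ωB97M-V/def2-TZVP//B3LYP-D3(BJ)/def2-SVP in the gas phase lies 3.7 kcal/mol over the calculated value.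

That is the bare electronic energy. I will take the other kinds one at a time. Zero-point energy is the vibrational energy that a molecule keeps even at absolute zero. With that term included, I have a barrier in electronic energy with zero-point energy above the separated molecules at ωB97M-V/def2-TZVP//B3LYP-D3(BJ)/def2-SVP in the gas phase that comes to 12.6 kcal/mol.

Enthalpy is my next stop, and there I find a barrier in enthalpy above the separated molecules at ωB97M-V/def2-TZVP//B3LYP-D3(BJ)/def2-SVP in the gas phase that comes to 12.2 kcal/mol.

Then I go to free energy, which brings a barrier in free energy (harmonic, 1 atm) above the separated molecules at ωB97M-V/def2-TZVP//B3LYP-D3(BJ)/def2-SVP in the gas phase that comes to 23.1 kcal/mol.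

The standard state is the last choice I have to make. Changing it gives a barrier in free energy (harmonic, 1 M) above the separated molecules at ωB97M-V/def2-TZVP//B3LYP-D3(BJ)/def2-SVP in the gas phase that comes to 21.2 kcal/mol. With the low modes treated after Grimme as well, I get a barrier in free energy (low modes after Grimme, 1 M) above the separated molecules at ωB97M-V/def2-TZVP//B3LYP-D3(BJ)/def2-SVP in the gas phase that comes to 22.0 kcal/mol.

I am done with the kinds of energy, and I turn to the method. Keeping the structures of the saddle point and of the minima on both sides as B3LYP-D3(BJ)/def2-SVP gave them, the barrier in electronic energy above the separated molecules in the gas phase is 8.5 kcal/mol at B3LYP-D3(BJ)/def2-SVP, 12.9 kcal/mol at M06-2X/6-311+G(d,p), 12.4 kcal/mol at ωB97X-D/def2-SVP, 14.5 kcal/mol at ωB97X-D/def2-TZVP and 12.3 kcal/mol at ωB97M-V/def2-TZVP.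

The medium is the last thing I check. I take one model of toluene and one of acetonitrile. Going from the gas phase to the SMD (solvation model based on density) continuum model of toluene at B3LYP-D3(BJ)/def2-SVP, in electronic energy, raises the barrier, counted from the separated molecules, by 1.4 kcal/mol. Going from the gas phase to the SMD (solvation model based on density) continuum model of acetonitrile at B3LYP-D3(BJ)/def2-SVP, in electronic energy, raises the barrier, counted from the separated molecules, by 1.6 kcal/mol.

Where does the step lead? The separated molecules show a reaction energy of -90.6 kcal/mol in electronic energy between the separate, relaxed molecules of the two sides at ωB97M-V/def2-TZVP//B3LYP-D3(BJ)/def2-SVP in the gas phase. The blind forecast of -78.0 kcal/mol for the reaction energy in electronic energy between the separate, relaxed molecules of the two sides at ωB97M-V/def2-TZVP//B3LYP-D3(BJ)/def2-SVP in the gas phase lies 12.6 kcal/mol over the calculated value. The path's ends show a reaction energy of -83.6 kcal/mol in electronic energy between the minima at the two ends of the path at ωB97M-V/def2-TZVP//B3LYP-D3(BJ)/def2-SVP in the gas phase.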